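`C[C:9](C)=[C:2]=O.C[C:5]#[C:6]c1ccco1`

Which bonds have to be made and broken among C9, C2, C5 and C6? Read them off the drawing: `C[C:9](C)=[C:2]=O.C[C:5]#[C:6]c1ccco1>>C[C:9]1(C)[C:2](=O)[C:6](c2ccco2)=[C:5]1C`. The step drawn here, read from left to right, is a [2+2] cycloaddition of a ketene with an alkyne to a cyclobutenone. On the left you have two molecules. The ketene is a chain of C9, C2 and oxygen joined by two double bonds, and C9 carries two methyl groups. The alkyne has C5 and C6 joined by a triple bond; C5 carries a methyl group, and C6 carries a furan ring through the ring carbon next to the furan oxygen. What is new on the right? C9-C5 forms, and C2-C6 forms. And what is broken? No atom leaves its partner: C9-C2 drops to a single bond, and C6-C5, triple on the left, is a double bond on the right. Which atoms are neighbours in the product? You have a ring of four carbons, in the order C9, C2, C6, C5: the carbonyl carbon C2 is bonded to the furan-bearing C6, and the dimethyl carbon C9 to the methyl-bearing C5. The zero of every barrier is the separated molecules; every barrier here is an electronic energy at B3LYP-D3(BJ)/def2-SVP; the geometries are those optimised in the gas phase, and a solvent model enters by single-point energies on them. This step has a barrier of 19.1 kcal/mol in the gas phase and one of 18.0 kcal/mol in a conductor-like polarizable continuum model of toluene: the change of medium shifts the barrier by -1.1 kcal/mol. Across the 102 steps counted in this class, a median shift of -0.9 kcal/mol is found, and a span of -1.5 kcal/mol to -0.2 kcal/mol for eight of ten; this step is one of the counted; it lies within that span. Turning to a further step of this class, the class's rule gives that step's barrier in the conductor-like model of toluene as the one in the gas phase less 0.9 kcal/mol; the margin on that is 0.7 kcal/mol (so far does the span reach from its median); the margin is as wide as the shift scatters in the class and says nothing of a model's accuracy; with 0.7 kcal/mol of margin on 0.9 kcal/mol, eight cases of ten share the sign of the shift, while its size runs from -1.5 kcal/mol to -0.2 kcal/mol: which way is settled, how far is not. With this step's own numbers the rule reads 19.1 kcal/mol less 0.9 kcal/mol, or 18.2 kcal/mol, while the conductor-like model of toluene gives 18.0 kcal/mol; the two lie 0.2 kcal/mol apart, inside the margin; had nothing been taken off, 1.1 kcal/mol would lie between the two.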